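`[CH2:1]=[O+:6][O-:4].COC(=O)[C:7](NC(C)=O)=[CH2:3]>>COC(=O)[C:7]1(NC(C)=O)[CH2:1][O:6][O:4][CH2:3]1`

`[CH2:1]=[O+:6][O-:4].COC(=O)[C:7](F)=[CH2:3]>>COC(=O)[C:7]1(F)[CH2:1][O:6][O:4][CH2:3]1`

One class holds both reactions shown: taken from left to right as drawn, either one is a 1,3-dipolar cycloaddition of a carbonyl oxide to an alkene.

Both members have the same carbonyl oxide on the left-hand side: the methylene carbon C1 is doubly bonded to the middle oxygen O6, which bears the positive formal charge and is singly bonded to the terminal oxygen O4, which bears the negative one. Beside it stands an alkene in which C3, a methylene end, is doubly bonded to C7, and C7 carries a methoxycarbonyl group. The right-hand side of each member is one molecule with a five-membered ring and no formal charges. Its ring runs from C1 through O6, O4, C3 and C7 back to C1. Two bonds are new there: C1-C7 and O4-C3. C1-O6 drops to a single bond, and C7-C3 drops to a single bond. The one group that is changed is the second substituent on C7: the acetamido member has an acetamido group, attached through its nitrogen, and the fluoro member has a fluorine atom. On the left-hand side this group sits on C7, an alkene carbon; on the right-hand side it sits on C7 as a ring carbon. C7 is thus itself an atom whose bonds change.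

Right-hand side less left-hand side, taken between the separate, relaxed molecules of the two sides: that is either member's reaction energy; the reaction energies compared are electronic ones, from the single level B3LYP-D3(BJ)/def2-SVP; two reaction energies within 1.0 kcal/mol of each other are too close to call; otherwise the more negative one is named as the lower; structures are not part of the comparison: reactants and products are the gas-phase ones in both media. Taken in the gas phase, the reaction energy is -57.5 kcal/mol in the acetamido member's case and -64.0 kcal/mol in the fluoro member's: the fluoro member is lower in reaction energy by 6.5 kcal/mol. In a conductor-like polarizable continuum model of acetonitrile the acetamido member shows a reaction energy of -55.6 kcal/mol, the fluoro member one of -60.1 kcal/mol; the difference comes to 4.5 kcal/mol, and the lower value belongs to the fluoro member. On paper, the fluoro member's reaction forwards and the acetamido member's backwards add up to an exchange, whose energy is the fluoro member's reaction energy less the acetamido member's. From the gas phase to the conductor-like model of acetonitrile, +1.9 kcal/mol is the shift of the acetamido member's reaction energy and +3.9 kcal/mol that of the fluoro member's; the difference reads -6.5 kcal/mol in the gas phase and -4.5 kcal/mol in the conductor-like model of acetonitrile and so changes by 2.0 kcal/mol. Within the class (196 counted pairs from 175 reactions), the median shift of a reaction energy is 4.6 kcal/mol in size, the median change of a difference 0.6 kcal/mol; eight in ten differences change by 1.1 kcal/mol or less; of 136 pairs with a lower member in the gas phase, that member is still the lower in the conductor-like model of acetonitrile in 127, the other one in none, and the call is too close in 9; this pair is part of that count. If a further pair from the class is to be judged, no correction is applied: the difference in the gas phase is taken over in the conductor-like model of acetonitrile, and eight times out of ten that misses by 1.1 kcal/mol or less; the ranking is kept in 127 of 136 ranked pairs; for a single reaction energy the median shift is 4.6 kcal/mol, two times the difference's 0.6 kcal/mol or more; the 1.1 kcal/mol reflects how the differences scatter, not how accurate the continuum model is. This pair's own difference changes by 2.0 kcal/mol between the two settings, outside the rule's 1.1 kcal/mol; and the fluoro member keeps the lower reaction energy from the gas phase to the conductor-like model of acetonitrile.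

How often such an estimate holds was counted on some computed cases of the class; for further cases it may hold less often.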